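Take the step `CCC(=O)c1cccc[c:5]1[O:8]/[C:4](C)=[N:9]/C>>CCC(=O)c1cccc[c:5]1[N:9](C)[C:4](C)=[O:8]` and look at the groups on and beside its reacting atoms. The step drawn here, read from left to right, is a Chapman rearrangement.

What do you find on the left? There is a benzene ring, and one of its carbons, C5, carries O8. The ring carbon next to C5 carries a propanoyl group, a ketone with an ethyl group on its carbonyl carbon. That group holds no labelled atom, and it stands on the same ring carbon on both sides of the arrow. O8 links the ring to C4. C4 carries a methyl group and is joined by a double bond to N9, and N9 carries a methyl group as well. The reactant is an aryl imidate, and you can read its reacting atoms as one chain leading away from the ring: C5, O8, C4, N9.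

Which bonds change along that chain? There are four of them, and all four lie among these labelled atoms. C5-N9 is the new bond, and it joins the two ends of the chain. C5-O8 breaks, so the ring carbon loses its oxygen. O8-C4 rises to a double bond. C4-N9 drops to a single bond.

And what is new on the right? In `CCC(=O)c1cccc[c:5]1[N:9](C)[C:4](C)=[O:8]` the ring bears nitrogen at C5, and N9 now carries an acetyl group, which makes the product an amide.

Gas phase, electronic energies, barriers from the reactant at its lowest located minimum; the geometries come from B3LYP-D3(BJ)/def2-SVP. The barrier of this step: 36.6 kcal/mol at M06-2X/def2-TZVP; 34.4 kcal/mol at ωB97M-V/def2-TZVP; the move, -2.2 kcal/mol. Among the 102 steps of its class computed alike the median move is -3.0 kcal/mol; between -3.7 kcal/mol and -2.7 kcal/mol lie eight of ten: this step lies over the upper end of that span. The barrier at M06-2X/def2-TZVP with the class's median added came within 0.7 kcal/mol of the barrier at ωB97M-V/def2-TZVP in eight of ten or more of these steps: allow for as much on a next step of the class. This step's own sum, 33.6 kcal/mol, misses its barrier at ωB97M-V/def2-TZVP by 0.8 kcal/mol: more than the allowance.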